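The 2-furyl member is drawn as `C[N+:5]([C-:3](c1ccco1)[CH:7]=[CH2:8])=[CH2:9]>>C[N:5]1[C:3](c2ccco2)=[CH:7][CH2:8][CH2:9]1`, and the trimethylsilyl member as `C[Si](C)(C)[C-:3]([CH:7]=[CH2:8])[N+:5](C)=[CH2:9]>>C[Si](C)(C)[C:3]1=[CH:7][CH2:8][CH2:9][N:5]1C`. The two reactions drawn here belong to one class: read from left to right, each is a 1,5-electrocyclisation of a C-vinyl azomethine ylide.

Both members share one reacting skeleton. In each reactant, N5 carries a methyl group and a formal positive charge and is double-bonded to the methylene carbon C9. N5 is also bonded to C3, which carries a formal negative charge. C3 is bonded to C7, and C7 is double-bonded to the methylene end C8. The reacting chain runs from C9 through N5, C3 and C7 to C8. In both members, C9-C8 forms and no drawn bond breaks. N5-C9 drops to a single bond, C7-C8 drops to a single bond, and C3-C7 rises to a double bond. The one group that is changed stands on C3: in the 2-furyl member it is a furan ring joined through the carbon next to its oxygen, and in the trimethylsilyl member it is a silicon atom bearing three methyl groups. C3 is an end of neither new-bond atom pair: it lies two bonds from C9 and two bonds from C8. Each product holds a new five-membered ring with one nitrogen atom. Neither product carries a formal charge, and the changed group stands on C3, a ring carbon bonded to N5.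

A gap is called only where it is larger than 1.0 kcal/mol; each structure is the one optimised in the gas phase, with the solvent model added by a single-point calculation; the zero of both barriers is the reactant at its lowest located minimum; electronic energy and the level B3LYP-D3(BJ)/def2-SVP apply to every barrier here. The 2-furyl member comes to a barrier of 11.8 kcal/mol in the gas phase, the trimethylsilyl member to one of 9.2 kcal/mol: the trimethylsilyl member has the lower barrier, by 2.6 kcal/mol. In a conductor-like polarizable continuum model of toluene one finds a barrier of 11.6 kcal/mol for the 2-furyl member and of 9.6 kcal/mol for the trimethylsilyl member: the trimethylsilyl member has the lower barrier, by 2.0 kcal/mol. The barriers move by -0.2 kcal/mol for the 2-furyl member and by +0.4 kcal/mol for the trimethylsilyl member between the gas phase and the conductor-like model of toluene; the gap, the trimethylsilyl member's barrier less the 2-furyl member's, goes from -2.6 kcal/mol to -2.0 kcal/mol: a move of 0.6 kcal/mol. Across 141 counted pairs of 99 reactions in this class, the sizes of the moves have these medians: 0.2 kcal/mol for a barrier, 0.2 kcal/mol for a gap; for eight of ten gaps the move is 0.5 kcal/mol or less; the order that is called in the gas phase, in 72 pairs, stands in the conductor-like model of toluene in 62, is turned round in none and is too close to call in 10; the count takes in this pair too. With a further pair of the class in view, the gap in the conductor-like model of toluene is estimated as the gap in the gas phase, plus or minus 0.5 kcal/mol in eight cases of ten; a barrier by itself moves by 0.2 kcal/mol in the median, no further than a gap (0.2 kcal/mol); what is counted is what the change of medium does to a pair's gap, not the error of the continuum model. Worked on this pair: a move of 0.6 kcal/mol, beyond the allowance of 0.5 kcal/mol; the order of the two holds, with the trimethylsilyl member the lower in the gas phase as in the conductor-like model of toluene.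

How often such an estimate holds was counted on some computed cases of the class; for further cases it may hold less often.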